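Groups at the reacting atoms come first, reading from `Fc1ccc([C:9]#[N+:1][O-:8])cc1.CC(=O)[C:6]#[CH:5]>>CC(=O)[c:6]1[c:9](-c2ccc(F)cc2)[n:1][o:8][cH:5]1`. C9 carries the fluorophenyl ring and is triple-bonded to N1, which has the positive charge and bears O8 with the negative charge. The fluorine sits on the far side of that ring, away from the reacting atoms. In the other molecule, C6 carries the acetyl group and is triple-bonded to C5, and C5 carries a hydrogen.

The step drawn here, read from left to right, is a 1,3-dipolar cycloaddition of a nitrile oxide to an alkyne.

Partner A is `[O-:8][N+:1]#[C:9]c1ccc(F)cc1`, which bears N1, O8 and C9, and partner B is `[CH:5]#[C:6]C(C)=O`, which bears C5 and C6.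

Two bonds have to form: C9-C6 and O8-C5. The product ring has five atoms. Going round it, C6 is bonded to C9, C9 to N1, N1 to O8, O8 to C5 and C5 back to C6. The acetyl group and the fluorophenyl ring end up on neighbouring ring atoms, and C5 keeps its hydrogen.

The forecaster mistakenly reasoned that C9 was the better nucleophile of the two ends of the dipole, though in a nitrile oxide the nucleophilic end is the oxygen. It reasoned that the carbon-carbon bond would be the one further along at the transition state. It expected C9-C6 to be the short contact there and O8-C5 to be noticeably longer. The forecaster thought that the acetyl group would activate the triple bond of partner B, and that this should ease the barrier.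

Now the saddle point itself, where the reacting atoms form a ring of five atoms. The optimised structure has a single imaginary frequency of 419i cm-1. Its two new contacts are C9-C6 at 2.31 Å and O8-C5 at 2.14 Å at the transition state. The forecast of 2.22 Å for C9-C6 is 0.09 Å shorter than the calculated value and counts as a hit. On the carbon-oxygen contact, the forecast of 2.50 Å for O8-C5 is 0.36 Å longer than the calculated value. For comparison, the finished ring has a C9-C6 distance of 1.44 Å at the product end of the path and an O8-C5 distance of 1.33 Å.

How far has each bond come? Bond orders are Wiberg bond orders in the IAO basis and charges are IAO charges, at B3LYP-D3(BJ)/def2-SVP. The bond order of C9-C6 at the transition state, 0.22, and that of O8-C5, 0.27, are about the same. In terms of progress, C9-C6 stands at 18% of its change in bond order at the transition state, and O8-C5 stands at 21% of its change in bond order. The blind forecast that C9-C6 would be further along than O8-C5 at the transition state does not hold: at the transition state, O8-C5 and C9-C6 are about equally far along. Among the bonds already present in the partners, the calculation has a bond order of 1.39 for N1-O8 at the transition state, a bond order of 2.12 for C9-N1 and a bond order of 2.53 for C6-C5. Where does this point lie on the path? The two forming bonds have made 20% of their change in bond order on average. Along the path the bonds change in one stage, and the saddle point is early.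

Which partner gives electrons? Partner A has given up 0.06 e of charge at the transition state, and partner B has taken up 0.06 e of charge at the transition state. On the orbital side, the gap from the HOMO of partner A to the LUMO of partner B at B3LYP-D3(BJ)/def2-SVP, 4.7 eV, is smaller than the gap from the HOMO of partner B to the LUMO of partner A at B3LYP-D3(BJ)/def2-SVP, 5.9 eV.

Next, the height of the step. Here the level is ωB97M-V/def2-TZVP//B3LYP-D3(BJ)/def2-SVP in the gas phase, energies are told in free energy (harmonic, 1 atm) and a barrier is measured from the complex of the two partners, save where something else is named. The calculation gives an 18.1 kcal/mol barrier in free energy (harmonic, 1 atm) above the complex of the two partners at ωB97M-V/def2-TZVP//B3LYP-D3(BJ)/def2-SVP in the gas phase. The blind forecast of 23.0 kcal/mol for the barrier in free energy (harmonic, 1 atm) above the complex of the two partners at ωB97M-V/def2-TZVP//B3LYP-D3(BJ)/def2-SVP in the gas phase lies 4.9 kcal/mol over the calculated value. How does the height read across the functionals? Level after level on the same structures (the saddle point and the minima on both sides, from B3LYP-D3(BJ)/def2-SVP), the barrier in free energy (harmonic, 1 atm) above the complex of the two partners in the gas phase reads 16.3 kcal/mol at B3LYP-D3(BJ)/def2-SVP, 21.1 kcal/mol at M06-2X/def2-TZVP, 16.1 kcal/mol at PBE0-D3(BJ)/def2-TZVP, 19.0 kcal/mol at ωB97X-D/def2-SVP and 18.1 kcal/mol at ωB97M-V/def2-TZVP.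

What does it cost to bend each partner into shape? The electronic distortion energy of partner A at B3LYP-D3(BJ)/def2-SVP in the gas phase, 17.0 kcal/mol, is larger than that of partner B, 5.9 kcal/mol. Set against that cost is an electronic interaction energy of -17.1 kcal/mol between the two distorted partners at the transition state at B3LYP-D3(BJ)/def2-SVP in the gas phase.

Last question: where does the step end? Past the saddle point the path reaches the product, with a -71.8 kcal/mol reaction energy in free energy (harmonic, 1 atm) between the minima at the two ends of the path at ωB97M-V/def2-TZVP//B3LYP-D3(BJ)/def2-SVP in the gas phase.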